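The bonds to be made and broken are read from the labels of the reaction `CC(C)(C)/[C:4]([CH+][CH:8]=[CH2:7])=[CH:3]\F>>CC(C)(C)[C:4]1=C[CH+:8][CH2:7][C@H:3]1F`. The step drawn here, read from left to right, is a 4 pi electrocyclic ring closure of a pentadienyl cation. C7-C3 is the one bond to be made, and it joins the two ends of the chain. None is broken outright: C7-C8 drops to a single bond, and C4-C3 drops to a single bond. The reactant is an open cation with five chain carbons, in the order C3, C4, an unlabelled methine carbon, C8 and C7. That unlabelled carbon carries the formal positive charge as drawn, and a carbon-carbon double bond stands on each side of it: C4-C3 on one side, C7-C8 on the other. C3 is a vinylic carbon bearing one fluorine and one hydrogen. C7 is a methylene end with two hydrogens. C4 bears a tert-butyl group, and C8 bears one hydrogen. Across the double bond C4-C3, the fluorine is drawn cis to the tert-butyl group, and the hydrogen on C3 is drawn cis to the cationic chain. The product is a cation with a five-membered carbocycle, closed by the new bond C7-C3. C3 is now a stereocentre bearing fluorine and hydrogen, and C7 is a ring methylene. The one double bond in the ring runs from C4 to the unlabelled methine carbon, and the formal positive charge now stands on C8. Barriers from the reactant at its lowest located minimum, in electronic energy, in the gas phase, on geometries optimised at B3LYP-D3(BJ)/def2-SVP. -2.0 kcal/mol: by so much this step's barrier moves from B3LYP-D3(BJ)/def2-SVP, 4.6 kcal/mol, to ωB97M-V/def2-TZVP, 2.6 kcal/mol. The 188 steps of its class computed alike show -2.1 kcal/mol in the median for that change, eight of ten between -4.1 kcal/mol and -0.4 kcal/mol: this step lies inside that span. Add the class's median to a barrier at B3LYP-D3(BJ)/def2-SVP: in eight of ten or more of these steps the sum lay within 2.0 kcal/mol of the barrier at ωB97M-V/def2-TZVP; on a next step of the class allow for as much. For this step too the sum came within the allowance: 2.5 kcal/mol, 0.1 kcal/mol from its barrier at ωB97M-V/def2-TZVP; with nothing added the two barriers lie 2.0 kcal/mol apart; this step is itself among the 188 steps counted.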